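`Br/[CH:1]=[CH:5]/[CH:9]=[CH2:2].O=C/[CH:7]=[CH:8]/C(F)(F)F`

Two reactions, one diene, `[CH2:2]=[CH:9]/[CH:5]=[CH:1]/Br`, with bromine on C1 and a methylene end at C2. The partner in both has an aldehyde group on C7, and the group on C8 is trifluoromethyl in `O=C/[CH:7]=[CH:8]/C(F)(F)F` and methoxy in `CO/[CH:8]=[CH:7]/C=O`. That group sits directly on an atom that gains a bond: C1-C8 forms, and C2-C7 forms at the other end. The drawn product is a six-membered ring. In the same step C9-C5 rises to a double bond, and C2-C9, C5-C1 and C7-C8 each drop to a single bond.

The forecaster reasoned that the aldehyde group would already draw electron density out of the alkene. It reasoned that methoxy on C8 would push electron density back into the double bond through its oxygen lone pair. The forecaster expected a weaker dienophile from this push-pull arrangement. It expected trifluoromethyl to do the opposite and make the alkene more electrophilic. A stronger interaction with the filled orbital of the diene should follow from that. The forecaster concluded that the trifluoromethyl member would have the lower barrier, and it guessed a figure for the gap.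

What follows is electronic energy at ωB97M-V/def2-TZVP on geometries from B3LYP-D3(BJ)/def2-SVP in the gas phase wherever nothing else is named, with each barrier counted from the separated molecules. On the direction, the blind forecast that the trifluoromethyl member would have the lower barrier holds: the barrier in electronic energy above the separated molecules at ωB97M-V/def2-TZVP//B3LYP-D3(BJ)/def2-SVP in the gas phase for the trifluoromethyl member, 16.5 kcal/mol, is lower than that for the methoxy member, 25.4 kcal/mol. The blind forecast of 4.0 kcal/mol for the gap by which the trifluoromethyl member would lie below the other, both barriers taken in electronic energy above the separated molecules at ωB97M-V/def2-TZVP//B3LYP-D3(BJ)/def2-SVP in the gas phase, came out 4.9 kcal/mol too small. In the calculation, the barrier in electronic energy above the separated molecules at ωB97M-V/def2-TZVP//B3LYP-D3(BJ)/def2-SVP in the gas phase of the methoxy member lies 8.9 kcal/mol above that of the trifluoromethyl member. Set beside that, the barrier in electronic energy above the separated molecules at B3LYP-D3(BJ)/def2-SVP in the gas phase for the trifluoromethyl member, 8.8 kcal/mol, is lower than that for the methoxy member, 19.0 kcal/mol.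

The bond orders are of Wiberg's kind, in the IAO basis and the charges are IAO charges, at B3LYP-D3(BJ)/def2-SVP. Now each transition state, starting from the bond to the atom that carries the changed group. For that bond, the share of its change in bond order that C1-C8 has made at the transition state of the trifluoromethyl member, 37%, is smaller than that at the transition state of the methoxy member, 43%. At the aldehyde end, the share of its change in bond order that C2-C7 has made at the transition state of the methoxy member, 37%, is larger than that at the transition state of the trifluoromethyl member, 29%. As for where the saddle point sits, the transition state is early in both members. The step ends at the two products, and there the reaction energy in electronic energy between the separate, relaxed molecules of the two sides at ωB97M-V/def2-TZVP//B3LYP-D3(BJ)/def2-SVP in the gas phase for the methoxy member, -38.5 kcal/mol, is higher than that for the trifluoromethyl member, -47.1 kcal/mol.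

Next the charges on the carbons that take new bonds, read member against member. At the carbon carrying the varied group, the charge on C8 at the transition state of the methoxy member, 0.10 e, is more positive than that at the transition state of the trifluoromethyl member, -0.18 e. C1 carries -0.18 e on C1 at the transition state of the trifluoromethyl member and -0.20 e on C1 at the transition state of the methoxy member. At the methylene end, the charge on C2 at the transition state of the trifluoromethyl member, -0.24 e, and that at the transition state of the methoxy member, -0.24 e, are about the same. That leaves the carbon bearing the aldehyde group. The charge on C7 at the transition state of the trifluoromethyl member, -0.17 e, is more positive than that at the transition state of the methoxy member, -0.24 e. Does the charge on C7 go along with the barrier?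

In this pair the lower barrier in electronic energy above the separated molecules at ωB97M-V/def2-TZVP//B3LYP-D3(BJ)/def2-SVP in the gas phase goes with the less negative charge on C7 at the transition state.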